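Look first at the dipole, `C/[N:5]=[N+:1](\C)[N-:3]C(=O)C(F)(F)F`, and see what sits on each nitrogen. N5 at one end carries a methyl group and is doubly bonded to the central N1, which bears a methyl group of its own and the formal positive charge. N3 at the other end carries the formal negative charge and the trifluoroacetyl group. Now the alkyne, `CC[C:6]#[C:4]C`: C6 carries an ethyl group, C4 a methyl group, and these two carbons share the triple bond.

Where is the fork? Each nitrogen end can bond to either alkyne carbon. On path 2, N5-C6 and N3-C4 form, and you can write the reaction as `C/[N:5]=[N+:1](\C)[N-:3]C(=O)C(F)(F)F.CC[C:6]#[C:4]C>>CC[C:6]1=[C:4](C)[N:3](C(=O)C(F)(F)F)[N:1](C)[N:5]1C`. On path 1, N5-C4 and N3-C6 form, and you can write it as `C/[N:5]=[N+:1](\C)[N-:3]C(=O)C(F)(F)F.CC[C:6]#[C:4]C>>CC[C:6]1=[C:4](C)[N:5](C)[N:1](C)[N:3]1C(=O)C(F)(F)F`. Either way two bonds form, and the reacting atoms make a ring of five atoms at the transition state. On both paths N5-N1 drops to a single bond, and C4-C6 drops from a triple to a double bond. The products differ in one placement: path 2 puts the trifluoroacetyl nitrogen on the methyl-bearing ring carbon, and path 1 puts it on the ethyl-bearing ring carbon.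

What would you forecast from these drawings alone? The forecaster reasoned that the question would rest on the small gap between an ethyl and a methyl group. It thought that the two groups would differ little in donation and in size. It assumed that the alkyne would otherwise be unpolarized. The forecaster pictured a nearly synchronous transition state with forming bonds long enough that such remote alkyl differences would hardly register. The two barriers should then come out about the same.

Energies are given in electronic energy at ωB97M-V/def2-TZVP//B3LYP-D3(BJ)/def2-SVP in the gas phase, unless something else is named, and a barrier is counted from the separated molecules. Turning to the height of the two saddle points, the blind forecast that the two barriers would come out about the same holds: the barrier in electronic energy above the separated molecules at ωB97M-V/def2-TZVP//B3LYP-D3(BJ)/def2-SVP in the gas phase on path 2, 13.3 kcal/mol, and that on path 1, 13.5 kcal/mol, are about the same.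

What do these two transition states look like? By bond order is meant the Wiberg bond order in the IAO basis, by charge the IAO charge, at B3LYP-D3(BJ)/def2-SVP. Take path 2: N5-C6 has made 32% of its change in bond order at the transition state of path 2, and N3-C4 has made 28% of its change in bond order. At the transition state of path 2, N5-C6 and N3-C4 are about equally far along. Now path 1: N5-C4 has made 31% of its change in bond order at the transition state of path 1, and N3-C6 has made 29% of its change in bond order. N5-C4 and N3-C6 are about equally far along at the transition state of path 1. And how far along the way from reactants to products do they stand? The transition state is early in both paths.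

Now set the two barriers side by side: the barrier in electronic energy above the separated molecules at ωB97M-V/def2-TZVP//B3LYP-D3(BJ)/def2-SVP in the gas phase of path 1 and that of path 2 lie 0.2 kcal/mol apart, which counts as about the same. Can you name a winner? Path 2 and path 1 lie too close to name a winner.

What about the nitrogen ends at the saddle point? The two paths are about the same in the charge on N5 and the charge on N3, all at the transition state. On the alkyne side, path 2 shows C6 with a charge of -0.06 e at the transition state of path 2, next to C4 with a charge of -0.01 e. Path 1 shows C4 with a charge of -0.05 e at the transition state of path 1, next to C6 with a charge of -0.01 e.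

And the far end of the reaction, the two products? The reaction energy in electronic energy between the separate, relaxed molecules of the two sides at ωB97M-V/def2-TZVP//B3LYP-D3(BJ)/def2-SVP in the gas phase on path 2, -61.5 kcal/mol, is higher than that on path 1, -63.1 kcal/mol.

What do the energies taken straight from the geometry optimisation give? The barrier in electronic energy above the separated molecules at B3LYP-D3(BJ)/def2-SVP in the gas phase on path 2, 6.6 kcal/mol, and that on path 1, 6.8 kcal/mol, are about the same.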